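`CCC(=O)c1ccccc1-[n:2]1[n:9][n:8][c:3](C)[n:5]1`

I start with what is drawn. The core is a five-membered ring of four nitrogens and one carbon. N2 carries an aryl ring, and that aryl ring has a propanoyl ketone at the ortho position. C3 carries a methyl group. N5 sits between N2 and C3. I write the step down: `CCC(=O)c1ccccc1-[n:2]1[n:9][n:8][c:3](C)[n:5]1>>CCC(=O)c1ccccc1[N-:2][N+:5]#[C:3]C.[N:9]#[N:8]`. Two bonds must break: C3-N8 and N2-N9. N8 and N9 leave as dinitrogen. The step drawn here, read from left to right, is a loss of dinitrogen from a 2-substituted tetrazole to a nitrile imine.

What should happen? I take the forecaster's line, one guess at a time. The forecaster reasoned that the methyl group on C3 would offer little stabilisation to the nitrile imine. The forecaster argued that this weak help would push the barrier up. Next, the sequence. The forecaster judged N2-N9 to be the weaker bond, and it expected the aryl group to ease the cleavage of that bond. N2-N9 should then lengthen first, with C3-N8 lagging. The forecaster reasoned that both bonds would stretch in a single motion with one saddle point, so the path should run in one stage. The forecaster reasoned that the loss of dinitrogen would be only modestly exothermic and that the ring would have to distort considerably. It concluded that the transition state should sit central.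

Now I leave the guesses and walk the path. Unless the sentence names something else, read every energy as electronic energy at B3LYP-D3(BJ)/def2-SVP in the gas phase and every barrier as measured from the minimum at the reactant end of the path. The charges are IAO charges and the bond orders are of Wiberg's kind, in the IAO basis.

I look at C3-N8 and N2-N9. 1% of the way along the stretch of the path in which the bonds change, the electronic energy at B3LYP-D3(BJ)/def2-SVP in the gas phase lies 8.7 kcal/mol above the minimum at the reactant end of the path; C3-N8 measures 1.37 Å (bond order 1.28), N2-N9 measures 1.41 Å (1.18).

Do these two bonds change together or one after the other? The blind forecast that N2-N9 would change before C3-N8 along the path holds: along the path C3-N8 lags behind N2-N9. Bond by bond, N2-N9 is half changed at 32% of the stretch of the path in which the bonds change, and C3-N8 is half changed at 56% of that stretch.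

How many stages does the path take? The blind forecast that the path would run in one stage holds: along the path the bonds change in one stage.

Where does the transition state lie? 62% of the stretch of the path in which the bonds change lies before the transition state. The blind forecast that the transition state would be central does not hold: judged by how far the bond changes have come at the transition state, 69% on average (under 40% early, over 60% late), the transition state is late; the per cent of the stretch says where it lies on the way, which is another measure.

How high is the climb to it? The calculation gives a 45.4 kcal/mol barrier at ωB97M-V/def2-TZVP//B3LYP-D3(BJ)/def2-SVP in the gas phase, in electronic energy, above the minimum at the reactant end of the path. On the path itself it gives a 37.0 kcal/mol barrier at B3LYP-D3(BJ)/def2-SVP in the gas phase, in electronic energy, above the minimum at the reactant end of the path. The blind forecast of 42.0 kcal/mol for the barrier in electronic energy above the minimum at the reactant end of the path at B3LYP-D3(BJ)/def2-SVP in the gas phase lies 5.0 kcal/mol over the calculated value.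

I go on and check C3-N8 and N2-N9 once more. 100% of the way along the stretch of the path in which the bonds change, the electronic energy at B3LYP-D3(BJ)/def2-SVP in the gas phase lies 24.2 kcal/mol above the minimum at the reactant end of the path; C3-N8 measures 2.39 Å (bond order 0.07), N2-N9 measures 2.49 Å (0.07).

From the point at 100% of that stretch the energy has 10.2 kcal/mol yet to fall to the minimum at the product end of the path. The whole step comes out at a 14.0 kcal/mol reaction energy at B3LYP-D3(BJ)/def2-SVP in the gas phase, in electronic energy, between the minima at the two ends of the path. The forecaster's guess that the loss of dinitrogen would be modestly exothermic does not hold at this level: the step runs uphill.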